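On or next to the reacting atoms, the structures as drawn show an aryl ring, an alkene and an azide group: `Fc1cc(F)cc(/[CH:8]=[CH:4]/[CH2:6][N:9]=[N+:5]=[N-:3])c1>>Fc1cc(F)cc([C@@H:8]([N:3]=[N+:5]=[N-:9])[CH:4]=[CH2:6])c1`. As drawn, from left to right, this step is a [3,3]-sigmatropic shift of an allylic azide (Winstein rearrangement).

What is the reactant? It is a chain of three carbons and three nitrogens attached to a phenyl ring, and that ring carries two fluorine atoms, each meta to the point of attachment. C8 is bonded to the ring and bears one hydrogen. C8 and C4 share a double bond, drawn trans, and C4 also bears one hydrogen. C6 is a methylene carbon joined to C4 and to N9. N9, N5 and N3 make up the azide group: N9 is the nitrogen bonded to carbon, N5 is the central nitrogen with a formal positive charge, and N3 is the terminal nitrogen with a formal negative charge.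

Which bonds change between these atoms? N3-C8 forms, joining the terminal nitrogen of the azide group to the carbon that bears the aryl ring. N9-C6 breaks, parting the azide group from the methylene carbon. C4-C8 drops to a single bond, and C6-C4 rises to a double bond.

What is new in the product? C8 is a stereocentre, drawn as one enantiomer, and bears hydrogen, the aryl ring, N3 and C4. The alkene is a terminal vinyl group with C6 as its methylene end. The azide group is attached through N3, and N9 is its terminal nitrogen, with the formal negative charge.

Counted from the reactant at its lowest located minimum: electronic energies, gas phase, geometries from B3LYP-D3(BJ)/def2-SVP throughout.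

From B3LYP-D3(BJ)/def2-SVP to B3LYP-D3(BJ)/def2-TZVP this step's barrier goes from 25.8 kcal/mol to 23.4 kcal/mol: by -2.4 kcal/mol.

Over 54 steps of the class, computed alike, that change has a median of -2.3 kcal/mol; its middle eight tenths run from -2.6 kcal/mol to -1.6 kcal/mol: this step lies inside that span.

Add the class's median to a barrier at B3LYP-D3(BJ)/def2-SVP: in eight of ten or more of these steps the sum lay within 0.7 kcal/mol of the barrier at B3LYP-D3(BJ)/def2-TZVP; on a next step of the class allow for as much.

This step's own sum, 23.5 kcal/mol, misses its barrier at B3LYP-D3(BJ)/def2-TZVP by 0.1 kcal/mol: within the allowance; with nothing added the two barriers lie 2.4 kcal/mol apart; this step is itself among the 54 steps counted.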